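I start with the drawing: `CC(C)(C1CC1)[C:5]#[CH:9].C[BH:4]C>>CC(C)(C1CC1)/[CH:5]=[CH:9]/[B:4](C)C`. C9 is the terminal carbon of the triple bond, and it carries one hydrogen. C5 is the other carbon of that triple bond. Its neighbour is a quaternary carbon with two methyl groups and a cyclopropyl ring on it. That ring stands one carbon away from C5. B4 carries two methyl groups and H4.

Now I read the right side. B4 is bonded to C9 there, and the former H4 is bonded to C5. C9 keeps its own hydrogen. C5 keeps the quaternary carbon. The methyl groups on B4 stay on B4. The two carbons now share a double bond. I write the changes down. C9-B4 forms. C5-H4 forms. B4-H4 breaks. Two bonds form and one breaks. Four atoms carry all of this: B4, H4, C5 and C9.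

The step drawn here, read from left to right, is a hydroboration of an alkyne by a free monomeric borane, boron and hydrogen adding to one side over four centres.

I need my terms fixed for everything that comes next. Unless something else is named, an energy here is an electronic energy at B3LYP-D3(BJ)/def2-SVP in the gas phase, and a barrier is counted from the complex of the two partners. By bond order is meant the Wiberg bond order in the IAO basis.

I walk the path from the reactant end. Where does the transition state lie? The transition state lies at 30% of the stretch of the path in which the bonds change. I stop there and look at B4, at H4, and at C5 and C9. At 30% of the stretch of the path in which the bonds change the electronic energy at B3LYP-D3(BJ)/def2-SVP in the gas phase is 4.8 kcal/mol above the complex of the two partners, with C9-B4 at 1.78 Å (bond order 0.54), C5-H4 at 1.94 Å (0.09), B4-H4 at 1.24 Å (0.80).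

How high is the barrier? The calculation gives a barrier of 4.8 kcal/mol in electronic energy above the complex of the two partners at B3LYP-D3(BJ)/def2-SVP in the gas phase. Beside it stands a barrier of 5.3 kcal/mol in electronic energy above the complex of the two partners at ωB97M-V/def2-TZVP//B3LYP-D3(BJ)/def2-SVP in the gas phase.

How much of their change in bond order have the three bonds made at the transition state? The three forming and breaking bonds have made 25% of their change in bond order at the transition state, on average: by that measure (under 40% early, over 60% late) it is early; where it lies on the way, in per cent of the stretch, is another measure. I take C9-B4 at the transition state and set it beside C5-H4 and B4-H4. C9-B4 is further along than C5-H4 at the transition state, and at the transition state, B4-H4 is less advanced than C9-B4.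

The path has a single stage. Next I watch H4, bonded to B4 on the left of the drawing and to C5 on the right. I also keep C9-B4 in view. At 75% of the stretch of the path in which the bonds change the electronic energy at B3LYP-D3(BJ)/def2-SVP in the gas phase is 25.0 kcal/mol below the complex of the two partners, with C9-B4 at 1.58 Å (bond order 0.96), C5-H4 at 1.11 Å (0.86), B4-H4 at 1.94 Å (0.07). At 75% of that stretch the path is not yet at its end: the energy there lies 23.1 kcal/mol above the minimum at the product end of the path. The whole step comes to a -48.1 kcal/mol reaction energy in electronic energy between the minima at the two ends of the path at B3LYP-D3(BJ)/def2-SVP in the gas phase.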